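What barrier does the step `c1c(c(=O)c2c(cc(c(c2)N)N2CC3[C@@H:3]([O:5][C:6](=[O:9])C)[CH2:1]CSC=3CC2)n1C1CC1)C(O)=O>>[OH:9][C:6](=[O:5])C.n1(C2CC2)c2c(c(=O)c(C(O)=O)c1)cc(c(c2)N1CC2[CH:3]=[CH:1]CSC=2CC1)N` have, and how long are O5-C3 and C1-H1 at its transition state?

On seeing the structures, the forecaster pictured C3 as allylic to a ring alkene with sulfur on its far carbon. It reasoned that O9 would remove H1 from C1 as the acetate left C3, through one cyclic transition state. The forecaster expected the ring to reach this arrangement at small cost. It reasoned that positive charge would spread over the allyl system and onto sulfur as O5-C3 stretched. The forecaster argued that sulfur would act as a strong donor here. It concluded that this relief should put the barrier beneath that of a simple secondary alkyl acetate in the gas phase. The same stabilization should make the transition state strongly asynchronous and ion-pair-like. The forecaster expected O5-C3 to be far stretched, with the acetate almost a departing anion beside a delocalized cation. It argued that C1 would not be especially acidic until the cation had formed. The forecaster expected proton transfer to be less advanced, and it expected C1-H1 to be only moderately extended, with the proton closer to carbon than to O9.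

In kind, the step is a loss of acetic acid from an acetate. The reactant holds a six-membered ring with one sulfur atom, fused to a six-membered ring with one nitrogen atom. The acetate is attached to C3 of the sulfur ring, and C1 is the ring carbon next to C3. In the drawn structures O5-C3 and C1-H1 break and O9-H1 forms, while C6-O5 rises to a double bond, C6-O9 falls to a single bond and C3-C1 rises to a double bond.

A neural network potential named OrbMol v2 yielded the energies and geometries. The potential stands in for ωB97M-V/def2-TZVPD. A small network taught on like steps at the potential's target DFT level adjusted the electronic energies and left the geometries unchanged. The scale is gas-phase free energy (298 K, 1 atm, Grimme's treatment of low modes), from the starting minimum. For this step the calculation arrives at an activation barrier of 34.2 kcal/mol. The blind guess of 32.0 kcal/mol for the barrier turned out 2.2 kcal/mol too low. Beside it stands a reaction energy that comes to 4.3 kcal/mol from start to end of the path, with the products still together as one complex. A single starting conformer lies behind the barrier.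

GFN2-xTB gave the bond orders, of Wiberg's kind. The new bond to hydrogen shows an O9-H1 length of 1.47 Å in the transition structure, and the acid among the products has O9-H1 of length 0.98 Å at the product end. The atoms of the acetate group carry O9-H1 with a bond order of 0.25 in the transition structure, C6-O9 with a bond order of 1.41 and C6-O5 with a bond order of 1.52. The ring carbons carry O5-C3 with a bond order of 0.12, C1-H1 with a bond order of 0.58 and C3-C1 with a bond order of 1.28. For the carbon-oxygen bond at C3, the optimised structures have O5-C3 of length 1.46 Å at the reactant end of the path and O5-C3 measuring 2.35 Å at the saddle. The guess of 2.30 Å for O5-C3 turned out 0.05 Å too short. The carbon-hydrogen bond at C1 comes out as C1-H1 measuring 1.09 Å at the start of the path and C1-H1 measuring 1.23 Å in the transition state. The guess of 1.25 Å for C1-H1 ended up 0.02 Å too long. Thermal terms come from the uncorrected potential.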